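`C[C:3](=[S:9])[O:4][c:8]1ccc(C2CC2)cc1`

Start with the drawing. On the left, C3 carries a methyl group, a double bond to S9 and a single bond to O4, and O4 links on to C8 of a benzene ring. A cyclopropyl group stands on that ring, opposite C8. The step as drawn: `C[C:3](=[S:9])[O:4][c:8]1ccc(C2CC2)cc1>>C[C:3]([S:9][c:8]1ccc(C2CC2)cc1)=[O:4]`. As drawn, from left to right, this step is a 1,3 shift of an aryl group from oxygen to sulfur in O-aryl thiono compounds.

Reading the two sides against each other: C8-S9 forms and C8-O4 breaks. O4-C3 rises to a double bond, and C3-S9 drops to a single bond.

What is open? How high is the saddle point between these two structures? How far does that number move with the kind of energy I quote, and with the place where I start counting? And where does the step end, relative to where it began? Note to self: always say which barrier I mean.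

Ground rule for these notes: unless the sentence names something else, read every energy as electronic energy at ωB97M-V/def2-TZVP on geometries from B3LYP-D3(BJ)/def2-SVP in the gas phase and every barrier as measured from the reactant at its lowest located minimum. In the calculation the saddle point stands at a 44.9 kcal/mol barrier at ωB97M-V/def2-TZVP//B3LYP-D3(BJ)/def2-SVP in the gas phase, in electronic energy, above the reactant at its lowest located minimum.

Now through the kinds of energy, one at a time. With zero-point energy the figure is a 43.1 kcal/mol barrier at ωB97M-V/def2-TZVP//B3LYP-D3(BJ)/def2-SVP in the gas phase, in electronic energy with zero-point energy, above the reactant at its lowest located minimum. The enthalpy of activation is the enthalpy of the saddle point minus that of the reactant, thermal terms at the chosen temperature included. That version comes to a 43.1 kcal/mol barrier at ωB97M-V/def2-TZVP//B3LYP-D3(BJ)/def2-SVP in the gas phase, in enthalpy, above the reactant at its lowest located minimum. Free energy brings a 43.8 kcal/mol barrier at ωB97M-V/def2-TZVP//B3LYP-D3(BJ)/def2-SVP in the gas phase, in free energy (harmonic, 1 atm), above the reactant at its lowest located minimum. With low modes after Grimme, the entry is a 43.4 kcal/mol barrier at ωB97M-V/def2-TZVP//B3LYP-D3(BJ)/def2-SVP in the gas phase, in free energy (low modes after Grimme, 1 atm), above the reactant at its lowest located minimum. Then the standard state: the harmonic treatment has a 43.8 kcal/mol barrier at ωB97M-V/def2-TZVP//B3LYP-D3(BJ)/def2-SVP in the gas phase, in free energy (harmonic, 1 M), above the reactant at its lowest located minimum, the Grimme treatment a 43.4 kcal/mol barrier at ωB97M-V/def2-TZVP//B3LYP-D3(BJ)/def2-SVP in the gas phase, in free energy (low modes after Grimme, 1 M), above the reactant at its lowest located minimum.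

Next, the starting point of the count. Only one molecule reacts here. The minimum at the reactant end of the path is a starting point of its own, and the computed climb from there is a 44.8 kcal/mol barrier at ωB97M-V/def2-TZVP//B3LYP-D3(BJ)/def2-SVP in the gas phase, in electronic energy, above the minimum at the reactant end of the path.

Last, where the step leads. The step has a -12.3 kcal/mol reaction energy at ωB97M-V/def2-TZVP//B3LYP-D3(BJ)/def2-SVP in the gas phase, in electronic energy, between the minima at the two ends of the path. The geometry level has a -11.2 kcal/mol reaction energy at B3LYP-D3(BJ)/def2-SVP in the gas phase, in electronic energy, between the minima at the two ends of the path.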